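As drawn, the diene `Br[C:6]([CH:9]=[CH2:5])=[CH2:3]` carries a bromine on its inner carbon C6, between the methylene end C3 and the vinyl carbons C9 and C5. Its partner `C[C:4]1=[CH:7]CCC1=O` is a five-membered cyclic enone in which C4 bears a methyl group and sits next to the carbonyl carbon, while C7 carries one hydrogen. In the product `C[C@@:4]12C(=O)CC[C@@H:7]1[CH2:5][CH:9]=[C:6](Br)[CH2:3]2`, C5-C7 and C3-C4 are new bonds, and C4 has become a carbon with four carbon neighbours at the ring fusion. The reacting atoms form a ring of six atoms at the exo transition state.

From the structures, the forecaster reasoned that the enone would be a willing partner for a diene, and that the bromine would do little for the diene's reactivity. It reasoned that the methyl group on C4 should work against the closure there. The forecaster expected the exo arrangement to cost something as well, and it expected the barrier to lie somewhat above what simple cases of this kind would show. For the reaction energy, the forecaster argued that turning two pi bonds into two sigma bonds should release much energy, but that the fused product with its fully substituted carbon beside the carbonyl group would give some of it back.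

A convention is needed at this point: what follows is electronic energy at ωB97M-V/def2-TZVP on geometries from B3LYP-D3(BJ)/def2-SVP in the gas phase wherever nothing else is named, with each barrier counted from the separated molecules. For this saddle point the calculation yields a barrier in electronic energy above the separated molecules at ωB97M-V/def2-TZVP//B3LYP-D3(BJ)/def2-SVP in the gas phase that comes to 22.3 kcal/mol. On the height of the climb, the blind forecast of 24.0 kcal/mol for the barrier in electronic energy above the separated molecules at ωB97M-V/def2-TZVP//B3LYP-D3(BJ)/def2-SVP in the gas phase was 1.7 kcal/mol too high, which counts as a hit. The blind forecast of -36.0 kcal/mol for the reaction energy in electronic energy between the separate, relaxed molecules of the two sides at ωB97M-V/def2-TZVP//B3LYP-D3(BJ)/def2-SVP in the gas phase was 5.3 kcal/mol too high.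

The same saddle point can be quoted in other kinds of energy. With the vibrational ground level included, going from electronic energy to electronic energy with zero-point energy at B3LYP-D3(BJ)/def2-SVP in the gas phase raises the barrier, counted from the separated molecules, by 1.8 kcal/mol. The enthalpy of activation is the difference in enthalpy between the transition state and the chosen starting point, that is, the electronic energy with zero-point and thermal terms added. For this step, going from electronic energy to enthalpy at B3LYP-D3(BJ)/def2-SVP in the gas phase moves the barrier, counted from the separated molecules, by 1.0 kcal/mol, which counts as about the same. The free energy is a different matter, and the computed result is a barrier in free energy (harmonic, 1 atm) above the separated molecules at ωB97M-V/def2-TZVP//B3LYP-D3(BJ)/def2-SVP in the gas phase that comes to 38.2 kcal/mol. When the low modes are treated after Grimme, one finds a barrier in free energy (low modes after Grimme, 1 atm) above the separated molecules at ωB97M-V/def2-TZVP//B3LYP-D3(BJ)/def2-SVP in the gas phase that comes to 38.6 kcal/mol. Changing the standard state of the harmonic value leads to a barrier in free energy (harmonic, 1 M) above the separated molecules at ωB97M-V/def2-TZVP//B3LYP-D3(BJ)/def2-SVP in the gas phase that comes to 36.3 kcal/mol.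

There remains the starting point of the count. Taken from the complex, the optimised structures give a barrier in electronic energy above the complex of the two partners at ωB97M-V/def2-TZVP//B3LYP-D3(BJ)/def2-SVP in the gas phase that comes to 24.4 kcal/mol. On the geometry level itself, counted from the complex of the two partners the barrier in electronic energy at B3LYP-D3(BJ)/def2-SVP in the gas phase is 3.2 kcal/mol higher than counted from the separated molecules. The depth of the complex is no sharp number here: in a double-zeta basis close partners borrow each other's basis functions, and that lowers both the complex and the transition state by a few kcal/mol against the separated molecules.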